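A: Which bonds have to be made and broken to get from the left side to the right side of `COC(=O)c1cccc([C:8]#[N+:7][S-:5])c1.Br[C:9]#[CH:2]>>COC(=O)c1cccc(-[c:8]2[n:7][s:5][cH:2][c:9]2Br)c1`?

B: Two bonds have to be made, C8-C9 and S5-C2, and in the drawing no atom leaves its partner. The step drawn here, read from left to right, is a 1,3-dipolar cycloaddition of a nitrile sulfide to an alkyne. The nitrile sulfide is a chain of three atoms, C8, N7 and S5, with a triple bond between C8 and N7, a formal positive charge on N7 and a formal negative charge on S5. C8 carries a benzene ring, and that ring bears a methyl ester group meta to C8. The alkyne has a triple bond between C9 and C2, with bromine on C9 and hydrogen on C2. Of its two carbons, the bromine-bearing C9 bonds to C8 and the hydrogen-bearing C2 bonds to S5, which puts the aryl group and the bromine on neighbouring atoms of the product. C8-N7 and C9-C2, both triple on the left, each end up as a bond inside the new ring. That ring has five atoms: three carbons, one nitrogen and one sulfur, with nitrogen and sulfur bonded to each other. The formal charges on N7 and S5 are gone in the product, which is drawn neutral.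

As its zero a barrier has the separated molecules; the structures are the gas-phase ones throughout, and a solvent model is laid on them in single-point calculations; all barriers rest on electronic energies from B3LYP-D3(BJ)/def2-SVP. The barrier of this step is 7.3 kcal/mol in the gas phase, 9.7 kcal/mol in a conductor-like polarizable continuum model of acetonitrile; the shift with the change of medium is +2.4 kcal/mol. Looking at all 413 counted steps of this class, this change of medium moves the barrier by +2.5 kcal/mol in the median; +1.9 kcal/mol to +3.8 kcal/mol covers eight of ten steps; this step belongs to those counted and lies within that span. Turning to a further step of this class, its barrier in the gas phase plus 2.5 kcal/mol stands for the one in the conductor-like model of acetonitrile, the margin being 1.3 kcal/mol (so far does the span reach from its median); the margin tells how well the one medium's barrier can stand in for the other's, nothing on the continuum model's accuracy; at 1.3 kcal/mol the margin is over half of the median's 2.5 kcal/mol: the rule says which way the barrier shifts rather than how far. Taking this step as the case, 7.3 kcal/mol plus 2.5 kcal/mol is 9.8 kcal/mol, and the calculation in the conductor-like model of acetonitrile has 9.7 kcal/mol, a distance of 0.1 kcal/mol, inside the margin; had nothing been added, 2.4 kcal/mol would lie between the two.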